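How high is the saddle point of this one step, and what do the bonds at the reacting atoms look like there? The step as drawn: `NC(=O)c1cc([S@:7]([CH2:8][CH:1]=[CH2:2])=[O:6])c2c(c1)nc(NCc1ccccc1Cl)n2C[C@H]1CCCCC[C@H]1O>>[O:6]([CH2:2][CH:1]=[CH2:8])[S:7]c1cc(C(N)=O)cc2nc(NCc3c(Cl)cccc3)n(c21)C[C@@H]1[C@H](O)CCCCC1`. Read left to right, the step is a [2,3]-sigmatropic shift of an allyl sulfoxide.

Reading the two sides atom by atom. In the reactant S7 carries O6, the methylene carbon C8 and a ring carbon of the fused ring system; C8 is joined to C1, C1 and C2 share the double bond, and C2 is a terminal methylene carbon. Apart from the chain itself, C8, C1 and C2 carry only hydrogen. In the product S7 keeps its ring carbon and O6, O6 is joined to C2, and the double bond lies between C1 and C8. As drawn, C2-O6 forms and C8-S7 breaks. C1-C8 rises to a double bond, while C2-C1 and S7-O6 each drop to a single bond.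

What is open: how long are C2-O6 and C8-S7 at the saddle point, and what bond orders do they have? And where do S7-O6, C1-C8 and C2-C1 stand there?

For scale, the two drawn structures have C8-S7 measuring 1.83 Å at the path's start and C2-O6 at 1.44 Å at the end of the path. Between these pictures, the optimised saddle point has 2.05 Å for C2-O6 and 2.44 Å for C8-S7 in the transition state. The bond orders are Wiberg values, by GFN2-xTB. The two drawn changes come out as C2-O6 with a bond order of 0.32 at the saddle and C8-S7 with a bond order of 0.36. Around them the computation finds S7-O6 with a bond order of 1.62, C1-C8 with a bond order of 1.49 and C2-C1 with a bond order of 1.46.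

Now the height. The scale is gas-phase electronic energy, from the starting minimum, unless said otherwise. Behind the structures and energies stands the neural network potential OrbMol v2. This step carries a 23.2 kcal/mol barrier. And where does it finish? For the two sides the calculation shows a reaction energy that comes to -1.3 kcal/mol from one end of the path to the other. The barrier rests on a single starting conformer. The potential approximates ωB97M-V in def2-TZVPD. To agree with DFT on similar steps, the energy of the saddle point was lowered by three tenths of a kcal/mol. The sign of the gas-phase reaction energy is no guide to solution, where an allylic sulfoxide is as a rule favoured over its sulfenate, though less so with an electron-poor ring on sulfur.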